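What sits on and next to the reacting atoms in `COC(OC)/[C:4](=[N:8]\C)[C:9](C)=[N+:1]=[N-:7]>>COC(OC)[c:4]1[n:8](C)[n:7][n:1][c:9]1C`? The step drawn here, read from left to right, is a ring closure of an alpha-diazoimine to a 1,2,3-triazole.

C4 carries a carbon with two methoxy groups and is joined by a double bond to N8, which bears a methyl group. C9, the neighbour of C4 through a single bond, bears a methyl group of its own and the diazo unit: C9 is doubly bonded to N1, and N1 is doubly bonded to the end atom N7. N1 has a formal positive charge and N7 a formal negative charge.

Which new bond joins the two ends of this chain? N8 and N7 stand unbonded in the reactant, and N8-N7 forms. The product has a five-membered ring of C4, C9, N1, N7 and N8, with three nitrogens in a row and no formal charge on any atom.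

What becomes of the bonds between those ends? In the form of the ring written with alternating single and double bonds, N8-C4 and C9-N1 each drop to a single bond and C4-C9 rises to a double bond.

A solvent model enters by single points alone, on the geometries optimised in the gas phase; the zero of every barrier is the reactant at its lowest located minimum; the level is B3LYP-D3(BJ)/def2-SVP throughout, and the kind of energy is electronic. From a conductor-like polarizable continuum model of acetonitrile to the SMD (solvation model based on density) continuum model of acetonitrile this step's barrier goes from 7.6 kcal/mol to 7.5 kcal/mol, and the shift is -0.1 kcal/mol. Among the steps counted for the class, 92 in all, the same change of model shifts the barrier by -0.6 kcal/mol in the median, and by -0.7 kcal/mol to -0.4 kcal/mol in eight of ten; this step belongs to those counted and lies above that span. Should a further step of the class come up, take 0.6 kcal/mol off its barrier in the conductor-like model of acetonitrile to estimate the one in the SMD model of acetonitrile, the margin being 0.2 kcal/mol, the span's greatest distance from the median; that margin is on the change of model alone. Worked through for this step, 7.6 kcal/mol less 0.6 kcal/mol equals 7.0 kcal/mol; the barrier computed in the SMD model of acetonitrile is 7.5 kcal/mol, a distance of 0.5 kcal/mol, outside the margin; the barrier in the conductor-like model of acetonitrile, left as it is, lies 0.1 kcal/mol from the value computed in the SMD model of acetonitrile: nearer than the rule's estimate.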